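`C[Si](C)(C)/[CH:3]=[CH:4]/[CH2:9][B:2](Cl)Cl>>C[Si](C)(C)[C@H:3]([CH:4]=[CH2:9])[B:2](Cl)Cl`

`Cl[B:2](Cl)[CH2:9]/[CH:4]=[CH:3]/c1ccoc1>>Cl[B:2](Cl)[C@H:3](c1ccoc1)[CH:4]=[CH2:9]`

The pair shown is made of two reactions of a single class: from left to right as drawn, a 1,3-borotropic shift of an allylboron compound each time.

Both reactions share the same working parts: a three-carbon chain of C9, C4 and C3, and a boron atom, B2, carrying two chlorines. The trimethylsilyl member has `C[Si](C)(C)/[CH:3]=[CH:4]/[CH2:9][B:2](Cl)Cl` on its left-hand side, and the 3-furyl member has `Cl[B:2](Cl)[CH2:9]/[CH:4]=[CH:3]/c1ccoc1` on its left-hand side. In each of these starting materials, B2 is attached to the methylene carbon C9, and C4 and C3 are joined by a double bond. The right-hand sides hold `C[Si](C)(C)[C@H:3]([CH:4]=[CH2:9])[B:2](Cl)Cl` for the trimethylsilyl member and `Cl[B:2](Cl)[C@H:3](c1ccoc1)[CH:4]=[CH2:9]` for the 3-furyl member. Across both reactions, B2-C3 forms and B2-C9 breaks. C9-C4 rises to a double bond, and C4-C3 drops to a single bond. The one group that differs is the group on C3: a trimethylsilyl group, bonded through silicon, in one member, and a 3-furyl group, bonded through a carbon of its five-membered ring, in the other. On both sides of each reaction, that group sits directly on C3, an atom whose bonds change. On the right-hand side, C3 also bears B2, which puts the group next to the boron.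

A reaction energy is, for both members, the difference between the reactant and the product, each at its lowest located minimum, left-hand side subtracted from right-hand side; the reaction energies compared are electronic ones, from the single level B3LYP-D3(BJ)/def2-SVP; a difference of 1.0 kcal/mol or less is too close to call; above that, the lower reaction energy is the more negative or less positive one; the four numbers rest on the structures optimised in the gas phase.

The trimethylsilyl member's reaction energy in the gas phase amounts to -5.6 kcal/mol, the 3-furyl member's to 6.9 kcal/mol; the difference comes to 12.5 kcal/mol, and the lower value belongs to the trimethylsilyl member.

In a conductor-like polarizable continuum model of acetonitrile, -5.9 kcal/mol is computed as the reaction energy of the trimethylsilyl member, 7.2 kcal/mol as that of the 3-furyl member; the two differ by 13.1 kcal/mol, with the trimethylsilyl member the lower.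

The difference, the 3-furyl member's reaction energy less the trimethylsilyl member's, is what a formal exchange would cost or give: the 3-furyl member's reaction forwards together with the trimethylsilyl member's backwards.

The trimethylsilyl member's reaction energy shifts by -0.3 kcal/mol between the gas phase and the conductor-like model of acetonitrile; the 3-furyl member's shifts by +0.3 kcal/mol; the difference was +12.5 kcal/mol and becomes +13.1 kcal/mol: a change of 0.6 kcal/mol.

Within the class (88 counted pairs from 89 reactions), signs aside, the median is 0.3 kcal/mol for a reaction energy's shift and 0.4 kcal/mol for a difference's change, and 0.7 kcal/mol bounds the change in eight pairs out of ten; of 69 pairs with a lower member in the gas phase, that member is still the lower in the conductor-like model of acetonitrile in 68, the other one in none, and the call is too close in 1; this pair is part of that count.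

Given a further pair from this class, the difference in the gas phase is kept as the estimate in the conductor-like model of acetonitrile, with 0.7 kcal/mol either way covering eight cases out of ten; of the 69 ranked pairs the ranking survives in 68; single reaction energies are shifted no more than differences in this class: 0.3 kcal/mol against 0.4 kcal/mol in the median; whether the continuum model is right in itself, these counts do not say.

Held against that rule, this pair's difference changes by 0.6 kcal/mol, within the rule's 0.7 kcal/mol; in the gas phase as in the conductor-like model of acetonitrile, the lower reaction energy belongs to the trimethylsilyl member.

How often such an estimate holds was counted on some computed cases of the class; for further cases it may hold less often.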